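Question: for the loss of formic acid from `CCC[C@H](C)OC=O`, how high is the barrier at each of several levels when the structures are kept as one level optimised them?

Answer. Start with the drawn reactant, `CCC[C@H:1]([CH3:4])[O:3][CH:9]=[O:5]`. C1 is a carbon that carries four different things: a propyl chain, the methyl carbon C4, a hydrogen, and the ester oxygen O3. O3 is bonded to the formyl carbon C9, and C9 is doubly bonded to the carbonyl oxygen O5. C4 bears the hydrogen H4. The products are the alkene `[CH2:4]=[CH:1]CCC` and the acid `[O:3]=[CH:9][OH:5]`, so the changes can be read off atom by atom. H4-C4 breaks, and H4-O5 forms. C1-O3 breaks, which sets the formate part free from the carbon chain. C4-C1 rises to a double bond. Within the formate part, O3-C9 rises to a double bond and C9-O5 drops to a single bond, so the two oxygens exchange their roles. Going round from C1 through O3, C9, O5, H4 and C4 and back to C1, the reacting atoms form a ring of six atoms at the saddle point.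

The saddle point and the minima on both sides were optimised once; every other level enters as a single point on those structures. For the energies, the level is B3LYP-D3(BJ)/def2-SVP in the gas phase and the energies are given in electronic energy, unless something else is named; a barrier is counted from the reactant at its lowest located minimum. What does each level give for the barrier, and what for the reaction energy?

The barriers come as one series: keeping the structures of the saddle point and of the minima on both sides as B3LYP-D3(BJ)/def2-SVP gave them, the barrier in electronic energy above the reactant at its lowest located minimum in the gas phase is 46.6 kcal/mol at B3LYP-D3(BJ)/def2-SVP, 48.2 kcal/mol at B3LYP/6-31G(d), 48.6 kcal/mol at B3LYP-D3(BJ)/6-31G(d), 56.4 kcal/mol at M06-2X/6-31G(d), 48.8 kcal/mol at PBE0-D3(BJ)/def2-SVP and 47.3 kcal/mol at PBE0-D3(BJ)/def2-TZVP.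

The reaction energies are taken in the same order of levels. The geometry's own level yields a reaction energy in electronic energy between the separate, relaxed molecules of the two sides at B3LYP-D3(BJ)/def2-SVP in the gas phase that comes to 24.0 kcal/mol. Next stands a reaction energy in electronic energy between the separate, relaxed molecules of the two sides at B3LYP/6-31G(d)//B3LYP-D3(BJ)/def2-SVP in the gas phase that comes to 23.0 kcal/mol. With the dispersion term named in the level there is a reaction energy in electronic energy between the separate, relaxed molecules of the two sides at B3LYP-D3(BJ)/6-31G(d)//B3LYP-D3(BJ)/def2-SVP in the gas phase that comes to 27.4 kcal/mol. Then comes a reaction energy in electronic energy between the separate, relaxed molecules of the two sides at M06-2X/6-31G(d)//B3LYP-D3(BJ)/def2-SVP in the gas phase that comes to 29.1 kcal/mol. The two remaining levels have a reaction energy in electronic energy between the separate, relaxed molecules of the two sides at PBE0-D3(BJ)/def2-SVP//B3LYP-D3(BJ)/def2-SVP in the gas phase that comes to 26.9 kcal/mol and a reaction energy in electronic energy between the separate, relaxed molecules of the two sides at PBE0-D3(BJ)/def2-TZVP//B3LYP-D3(BJ)/def2-SVP in the gas phase that comes to 22.4 kcal/mol.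

How does each barrier stand against that of the geometry's own level? Set against B3LYP-D3(BJ)/def2-SVP, B3LYP/6-31G(d)//B3LYP-D3(BJ)/def2-SVP raises the barrier, counted from the reactant at its lowest located minimum, by 1.6 kcal/mol, both in electronic energy in the gas phase. Set against B3LYP-D3(BJ)/def2-SVP, B3LYP-D3(BJ)/6-31G(d)//B3LYP-D3(BJ)/def2-SVP raises the barrier, counted from the reactant at its lowest located minimum, by 2.0 kcal/mol, both in electronic energy in the gas phase. Set against B3LYP-D3(BJ)/def2-SVP, M06-2X/6-31G(d)//B3LYP-D3(BJ)/def2-SVP raises the barrier, counted from the reactant at its lowest located minimum, by 9.8 kcal/mol, both in electronic energy in the gas phase. Set against B3LYP-D3(BJ)/def2-SVP, PBE0-D3(BJ)/def2-SVP//B3LYP-D3(BJ)/def2-SVP raises the barrier, counted from the reactant at its lowest located minimum, by 2.2 kcal/mol, both in electronic energy in the gas phase. Set against B3LYP-D3(BJ)/def2-SVP, PBE0-D3(BJ)/def2-TZVP//B3LYP-D3(BJ)/def2-SVP moves the barrier, counted from the reactant at its lowest located minimum, by 0.7 kcal/mol, which counts as about the same, both in electronic energy in the gas phase.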